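Notes to self on a fragmentation case. What the forecaster could see: the drawn structures, the list of bonds that change, the level and the medium. What it could not see: any number of the calculation.

The reaction as drawn is `C[C:9](=O)/[CH:5]=[CH:8]\[CH:4](N)[OH:3]>>N[CH:4]=[O:3].C[CH:9]=O.[CH:5]#[CH:8]`. The reactant `C[C:9](=O)/[CH:5]=[CH:8]\[CH:4](N)[OH:3]` gives three products: `N[CH:4]=[O:3]`, `C[CH:9]=O` and `[CH:5]#[CH:8]`. Reading the labels: H3 sits on O3 in the reactant and on C9 in the acetaldehyde product. That means O3-H3 breaks and C9-H3 forms. The two single bonds on either side of the alkene go as well: C4-C8 breaks and C9-C5 breaks. C4-O3 rises to a double bond. The six reacting atoms H3, O3, C4, C8, C5 and C9 make up the ring at the saddle point.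

Now the forecast, kept short. The forecaster pictured a single cyclic shift of electrons that would have to break two strong carbon-carbon bonds in one motion. It reasoned that the amino group on C4 should help the C4-C8 bond to loosen. The forecaster thought that taking up H3 at the ketone carbon would be costly. It expected the making of an alkyne out of an alkene to be strongly uphill, so the transition state should lie toward the product side. Both breaking carbon-carbon bonds were expected to be substantially stretched there. The barrier should, in the forecaster's view, stand well above that of ordinary pericyclic hydrogen shifts.

Next, the geometry from the calculation. The saddle point shows lengths of 1.26 Å for C9-H3 and 1.37 Å for O3-H3 and 1.89 Å for C4-C8 and 2.23 Å for C9-C5 at the transition state. Setting the two carbon-carbon bonds side by side: C9-C5 at the transition state, 2.23 Å, is longer than C4-C8, 1.89 Å.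

A convention to keep for the bond orders: the charges are IAO charges and the bond orders are of Wiberg's kind, in the IAO basis, at B3LYP-D3(BJ)/def2-SVP on the data set's geometries. The two carbon-carbon bonds again: the bond order of C4-C8 at the transition state, 0.53, is larger than that of C9-C5, 0.25. On how much of its change each has made: C4-C8 has made 47% of its change in bond order at the transition state, and C9-C5 has made 74% of its change in bond order. Stated as a fact of the calculation, at the transition state, C9-C5 is further along than C4-C8. For the hydrogen transfer, C9-H3 has made 60% of its change in bond order at the transition state, and O3-H3 has made 66% of its change in bond order. Over the whole set, on average the four forming and breaking bonds stand at 62% of their change in bond order. The alkene bond that becomes the alkyne bond has a bond order of 2.37 for C8-C5, and the calculation gives a bond order of 1.33 for C4-O3.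

Now the energies, and the convention for them: barriers are counted from the reactant as the data set optimised it on its own; unless something else is named they are given in electronic energy, in the gas phase, at B3LYP-D3/TZVP. The energies are the RGD1 data set's own, at B3LYP-D3/TZVP; the set assigned the saddle point to this reaction with a trained classifier and reports no path followed from it at a DFT level; bond orders and charges are ours, at B3LYP-D3(BJ)/def2-SVP on the data set's geometries. The calculation gives a barrier of 98.4 kcal/mol in electronic energy at B3LYP-D3/TZVP in the gas phase (above the reactant as the data set optimised it on its own). Between the two sides it gives a reaction energy of 42.4 kcal/mol in electronic energy at B3LYP-D3/TZVP in the gas phase (between the molecules of the two sides, each as the data set optimised it on its own). For the back reaction it gives a reverse barrier of 56.0 kcal/mol in electronic energy at B3LYP-D3/TZVP in the gas phase (above the separate products, each as the data set optimised it on its own).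

The verdicts, item by item. On the height: the blind forecast of 56.0 kcal/mol for the barrier in electronic energy at B3LYP-D3/TZVP in the gas phase (above the reactant as the data set optimised it on its own) came out 42.4 kcal/mol too low. On the position of the saddle point: the blind forecast that the transition state would be late holds: the saddle point is late. On the bond next to the amino-bearing carbon: the blind forecast of 2.05 Å for C4-C8 at the transition state came out 0.16 Å too long. On the bond next to the ketone carbon: the forecast of 2.15 Å for C9-C5 came out 0.08 Å too short, which counts as a hit.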